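How far along its path does the saddle point of `CO[CH:5]=[C:9]=O.CC(C)[CH:8]=[C:7]=O>>CO[C@H:5]1[C:9](=O)[C@H:8](C(C)C)[C:7]1=O` lie, and where does that stand among steps of its kind?

Start with the bonds that have to be made. Two new bonds form: C5-C7 and C9-C8. Two existing bonds change as well: C5-C9 drops to a single bond, and C8-C7 drops to a single bond. Every atom of the two starting molecules ends up in the product. As drawn, from left to right, this step is a [2+2] cycloaddition of two ketenes to a cyclobutane-1,3-dione.

Now take the partners one at a time. The methoxy ketene is `CO[CH:5]=[C:9]=O`. Its C5 carries one hydrogen and a methoxy group, joined through the oxygen, and is double-bonded to C9. Beyond that bond, C9 carries a double bond to oxygen and nothing else. The isopropyl ketene is `CC(C)[CH:8]=[C:7]=O`. Its C8 carries one hydrogen and an isopropyl group, joined through the carbon that bears the two methyls, and is double-bonded to C7. Beyond that bond, C7 also carries a double bond to oxygen and nothing else. The two substituted carbons differ in the atom attached: an oxygen on C5, a carbon on C8.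

Each ketene therefore brings one carbon with a substituent and one carbon with an oxygen double-bonded to it. Each new bond joins one kind to the other kind across the partners. C5-C7 links the methoxy-bearing carbon to the carbonyl carbon of the isopropyl ketene, and C9-C8 links the isopropyl-bearing carbon to the carbonyl carbon of the methoxy ketene.

The product is `CO[C@H:5]1[C:9](=O)[C@H:8](C(C)C)[C:7]1=O`. Its ring has four members, all of them carbon. Walk around it and you meet C5, C9, C8 and C7 in that order. C9 and C7 share no bond; each sits between C5 and C8 and keeps its double bond to oxygen. C5 keeps its hydrogen and methoxy group, C8 keeps its hydrogen and isopropyl group, and both are drawn as stereocentres.

Counted from the complex of the two partners, the energies are electronic, at B3LYP-D3(BJ)/def2-SVP in the gas phase; how far a bond has come is measured by the share made of its change in Wiberg bond order from end to end of the path. 19.4 kcal/mol up to the saddle point, -28.0 kcal/mol from end to end of the path. At the saddle point C5-C7 measures 1.76 Å (bond order 0.60) and C9-C8 measures 2.74 Å (bond order 0.12). The 68 steps of its class, computed alike, have a median of 39% for how far the two forming bonds have come at the saddle point, and eight of ten lie between 29% and 47%; here it is 39% on the mean: this step lies inside that span. Of these steps the half with a reaction energy of -27.8 kcal/mol or under has its saddle points at a median of 33%, the other half at 43%: in this class the bonds have come less far at the saddle points of the more downhill steps; this step is of the more downhill half. Over 87 classes computed alike the classes' saddle points lie at a median of 27% in the most downhill third of the classes, by their median reaction energies (-107.9 kcal/mol to -31.5 kcal/mol), of 39% in the middle third and of 51% in the third at the uphill end (-9.5 kcal/mol to +39.7 kcal/mol); this step's class, at -27.8 kcal/mol, stands in the middle third; for related steps textbooks know this direction, the more downhill the earlier the saddle point, as the Hammond postulate. Of every 100 steps of this step's class 99 have the bond in C5-C7's place further along at the saddle point, 1 the one in C9-C8's place, and in 0 the two are level or no call can be made; in this step C5-C7 is the further along.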